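The bonds to be made and broken stand in the labelled reaction `CC[C:1]#[N+:5][CH2-:4].C[C:9]#[C:8]c1cccnc1>>CC[C:1]1=[N:5][CH2:4][C:8](c2cccnc2)=[C:9]1C`. The step drawn here, read from left to right, is a 1,3-dipolar cycloaddition of a nitrile ylide to an alkyne. Two bonds form, C1-C9 and C4-C8, and none is drawn as breaking. The ylide is a chain of three heavy atoms, C1, N5 and C4. C1 carries an ethyl group and is joined to N5 by a triple bond. N5 bears the formal positive charge, and C4, a methylene end, bears the formal negative charge. The alkyne has its triple bond between C9 and C8. C9 carries a methyl group, and C8 carries a pyridine ring, attached through the ring carbon next but one to the ring nitrogen. In the product, C9-C8 is a double bond. The product holds a five-membered ring of C1, N5, C4, C8 and C9 with no formal charge, and the carbon-nitrogen triple bond of the ylide stands there as a double bond. Barriers are heights above the separated molecules; nothing was optimised in a solvent model: the gas-phase geometries are kept, and the energy in such a model is computed on them as they are; all barriers rest on electronic energies from B3LYP-D3(BJ)/def2-SVP. From the gas phase to a conductor-like polarizable continuum model of toluene this step's barrier goes from 5.8 kcal/mol to 6.4 kcal/mol: the change of medium shifts the barrier by +0.6 kcal/mol. With 305 steps of this class counted, the barrier shifts by a median of +1.0 kcal/mol, in eight of ten steps by +0.6 kcal/mol to +1.4 kcal/mol; this step, itself counted, lies at the lower edge of that span. When a further step of the class is taken up, to get the barrier in the conductor-like model of toluene, add 1.0 kcal/mol to the one in the gas phase, plus or minus 0.4 kcal/mol, the farthest that the span runs from its median; such a margin leaves the continuum model's own error aside. For the step at hand, 5.8 kcal/mol plus 1.0 kcal/mol gives 6.8 kcal/mol; computed in the conductor-like model of toluene, the barrier is 6.4 kcal/mol, so that 0.4 kcal/mol lies between the two, inside the margin; had nothing been added, 0.6 kcal/mol would lie between the two.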